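Read as drawn, the methyl member is `Br[C:4]#[N+:8][O-:6].C/[CH:5]=[CH:9]/C>>C[C@@H:5]1[C:4](Br)=[N:8][O:6][C@H:9]1C`. The nitrile oxide `[O-:6][N+:8]#[C:4]Br` carries bromine on C4 and ends in the oxygen O6, and the alkene `C/[CH:5]=[CH:9]/C` carries a methyl group on each of its carbons, C5 and C9. Two bonds form, C4-C5 and O6-C9. The product `C[C@@H:9]1[O:6][N:8]=[C:4](Br)[C@H:5]1C` holds a ring of five atoms, with bromine still on C4 and a methyl group on each of C5 and C9.

The second member is `Br[C:4]#[N+:8][O-:6].COB(OC)/[CH:5]=[CH:9]/C>>COB(OC)[C@H:5]1[C:4](Br)=[N:8][O:6][C@@H:9]1C`. Its alkene `C/[CH:9]=[CH:5]/B(OC)OC` has a dimethoxyboryl group in place of the methyl group on C5, and C9 keeps its methyl group. The one change sits on an atom that gains a bond, the alkene carbon joined to C4 in the product.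

The forecaster reasoned that the boron of this group would offer an empty p orbital conjugated to the alkene. It reasoned that the two alkoxy groups would temper this acceptor strength and that the empty pi orbital of the alkene would still come down towards the occupied orbital of the dipole. The forecaster expected boron on C5 to spread out the partial charge building on that carbon, and it argued that a methyl group could do nothing of the kind. The forecaster pictured a weak attraction between the empty boron orbital and the approaching oxygen. The forecaster therefore expected the dimethoxyboryl member to have the lower barrier, and it guessed the size of the gap between the two barriers.

Unless something else is named, barriers are counted from the separated molecules and given in electronic energy, in the gas phase, at ωB97M-V/def2-TZVP//B3LYP-D3(BJ)/def2-SVP. The blind forecast that the dimethoxyboryl member would have the lower barrier holds: the barrier in electronic energy above the separated molecules at ωB97M-V/def2-TZVP//B3LYP-D3(BJ)/def2-SVP in the gas phase for the dimethoxyboryl member, 7.7 kcal/mol, is lower than that for the methyl member, 10.9 kcal/mol. As to the size of the separation, the blind forecast of 2.5 kcal/mol for the gap by which the dimethoxyboryl member would lie below the other, both barriers taken in electronic energy above the separated molecules at ωB97M-V/def2-TZVP//B3LYP-D3(BJ)/def2-SVP in the gas phase, came out 0.7 kcal/mol too small, which counts as a hit.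

Set side by side in the calculation, the barrier in electronic energy above the separated molecules at ωB97M-V/def2-TZVP//B3LYP-D3(BJ)/def2-SVP in the gas phase of the dimethoxyboryl member lies 3.2 kcal/mol below that of the methyl member. Beside this stands a second pair of barriers: the barrier in electronic energy above the separated molecules at B3LYP-D3(BJ)/def2-SVP in the gas phase for the dimethoxyboryl member, 2.4 kcal/mol, is lower than that for the methyl member, 5.9 kcal/mol. The step ends in the ring products, and the reaction energy in electronic energy between the separate, relaxed molecules of the two sides at ωB97M-V/def2-TZVP//B3LYP-D3(BJ)/def2-SVP in the gas phase for the dimethoxyboryl member, -58.2 kcal/mol, is higher than that for the methyl member, -59.5 kcal/mol.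

What do the two transition states look like? By bond order is meant the Wiberg bond order in the IAO basis, by charge the IAO charge, at B3LYP-D3(BJ)/def2-SVP. The transition state is early in both members. The new group stands on C5. The bond to ask about is C4-C5: C4-C5 at the transition state of the dimethoxyboryl member, 2.33 Å, is longer than that bond at the transition state of the methyl member, 2.27 Å. The other new bond is O6-C9, at the carbon that keeps its methyl group: O6-C9 at the transition state of the dimethoxyboryl member, 2.36 Å, is shorter than that bond at the transition state of the methyl member, 2.46 Å.

At C5, the atom that carries the change, the charge on C5 at the transition state of the methyl member, -0.13 e, is more positive than that at the transition state of the dimethoxyboryl member, -0.31 e. At the two atoms that come from the nitrile oxide, the two members are about the same in the charge on C4 and the charge on O6, all at the transition state. At C9, which keeps its methyl group in both members, the charge on C9 at the transition state of the dimethoxyboryl member, -0.04 e, is more positive than that at the transition state of the methyl member, -0.09 e.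

Does the charge on C9 at the transition state go along with the barrier here?

In this pair the lower barrier in electronic energy above the separated molecules at ωB97M-V/def2-TZVP//B3LYP-D3(BJ)/def2-SVP in the gas phase goes with the less negative charge on C9 at the transition state.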